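`C[O:4][C:5][CH2:6]c1ccoc1`

H6-C5 has to be made and H6-C6 has to be broken in `C[O:4][C:5][CH2:6]c1ccoc1>>C[O:4]/[CH:5]=[CH:6]\c1ccoc1`. On the left, C5 carries O4 and no hydrogen at all, while C6 carries two hydrogens, one of them H6, along with the five-membered ring that holds one oxygen. H6 moves over by one atom, from C6 to C5. On the right, C6-C5 rises to a double bond, and each of the two carbons holds one hydrogen.

The step drawn here, read from left to right, is a 1,2-shift of hydrogen in a singlet carbene.

A synthetic chemist wants one number for that hop. How high is the climb for H6 on its way from C6 to C5? And how much of the answer depends on what is being counted, and on which method does the counting?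

The setting, unless another is named: electronic energy, ωB97M-V/def2-TZVP//B3LYP-D3(BJ)/def2-SVP, the gas phase, with a barrier measured from the reactant at its lowest located minimum. In the calculation, the step carries a 24.4 kcal/mol barrier above the reactant at its lowest located minimum, in electronic energy at ωB97M-V/def2-TZVP//B3LYP-D3(BJ)/def2-SVP in the gas phase.

Now walk through the kinds of energy, on the same saddle point and the same two ends. Zero-point motion is the first term to bring in, and the computed step then shows a 21.8 kcal/mol barrier above the reactant at its lowest located minimum, in electronic energy with zero-point energy at ωB97M-V/def2-TZVP//B3LYP-D3(BJ)/def2-SVP in the gas phase. Enthalpy is next on the ladder, where the step shows a 21.7 kcal/mol barrier above the reactant at its lowest located minimum, in enthalpy at ωB97M-V/def2-TZVP//B3LYP-D3(BJ)/def2-SVP in the gas phase. Free energy comes after that, and the calculation arrives at a 21.7 kcal/mol barrier above the reactant at its lowest located minimum, in free energy (harmonic, 1 atm) at ωB97M-V/def2-TZVP//B3LYP-D3(BJ)/def2-SVP in the gas phase. The treatment of the low modes is the next thing to ask about, and it leads to a 21.8 kcal/mol barrier above the reactant at its lowest located minimum, in free energy (low modes after Grimme, 1 atm) at ωB97M-V/def2-TZVP//B3LYP-D3(BJ)/def2-SVP in the gas phase.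

For a dissolved species, the standard state of a free energy is the fixed reference concentration at which that species is counted. Switching that reference leads to a 21.7 kcal/mol barrier above the reactant at its lowest located minimum, in free energy (harmonic, 1 M) at ωB97M-V/def2-TZVP//B3LYP-D3(BJ)/def2-SVP in the gas phase, and then to a 21.8 kcal/mol barrier above the reactant at its lowest located minimum, in free energy (low modes after Grimme, 1 M) at ωB97M-V/def2-TZVP//B3LYP-D3(BJ)/def2-SVP in the gas phase.

The method behind the geometries has a ladder of its own, and one rung of it is worth a look. At B3LYP-D3(BJ)/def2-SVP in the gas phase, free energy (harmonic, 1 atm) in place of electronic energy lowers the barrier, counted from the reactant at its lowest located minimum, by 2.7 kcal/mol.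

What happens when the structures stay put and the method is swapped? On the geometries optimised at B3LYP-D3(BJ)/def2-SVP, the saddle point's and those of the minima on both sides, the barrier in electronic energy above the reactant at its lowest located minimum in the gas phase comes to 22.6 kcal/mol at B3LYP-D3(BJ)/def2-SVP, 25.8 kcal/mol at B3LYP-D3(BJ)/6-31G(d), 24.0 kcal/mol at M06-2X/6-311+G(d,p), 20.4 kcal/mol at PBE0-D3(BJ)/def2-SVP and 24.4 kcal/mol at ωB97M-V/def2-TZVP. Each of these can be read against the method that made the geometries. To start, set against B3LYP-D3(BJ)/def2-SVP, B3LYP-D3(BJ)/6-31G(d)//B3LYP-D3(BJ)/def2-SVP raises the barrier, counted from the reactant at its lowest located minimum, by 3.2 kcal/mol; both barriers are in electronic energy in the gas phase. Next, set against B3LYP-D3(BJ)/def2-SVP, M06-2X/6-311+G(d,p)//B3LYP-D3(BJ)/def2-SVP raises the barrier, counted from the reactant at its lowest located minimum, by 1.4 kcal/mol; both barriers are in electronic energy in the gas phase. Then, set against B3LYP-D3(BJ)/def2-SVP, PBE0-D3(BJ)/def2-SVP//B3LYP-D3(BJ)/def2-SVP lowers the barrier, counted from the reactant at its lowest located minimum, by 2.2 kcal/mol; both barriers are in electronic energy in the gas phase.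

What happens to the climb under a continuum solvent? Four such treatments are at hand. At B3LYP-D3(BJ)/def2-SVP, in electronic energy, a conductor-like polarizable continuum model of acetonitrile in place of the gas phase moves the barrier, counted from the reactant at its lowest located minimum, by 0.4 kcal/mol: the two values count as about the same. Next, at B3LYP-D3(BJ)/def2-SVP, in electronic energy, the SMD (solvation model based on density) continuum model of acetonitrile in place of the gas phase moves the barrier, counted from the reactant at its lowest located minimum, by 0.2 kcal/mol: the two values count as about the same. Then, at B3LYP-D3(BJ)/def2-SVP, in electronic energy, a conductor-like polarizable continuum model of toluene in place of the gas phase moves the barrier, counted from the reactant at its lowest located minimum, by 0.2 kcal/mol: the two values count as about the same. Finally, at B3LYP-D3(BJ)/def2-SVP, in electronic energy, the SMD (solvation model based on density) continuum model of toluene in place of the gas phase moves the barrier, counted from the reactant at its lowest located minimum, by 0.2 kcal/mol: the two values count as about the same.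

Where does the step end up? The step has a reaction energy that comes to -50.6 kcal/mol between the minima at the two ends of the path, in electronic energy at B3LYP-D3(BJ)/def2-SVP in the gas phase. It also has a reaction energy that comes to -46.0 kcal/mol between the minima at the two ends of the path, in electronic energy at ωB97M-V/def2-TZVP//B3LYP-D3(BJ)/def2-SVP in the gas phase.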